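The ring in which the bonds change stands on the left side of the reaction `C=C[C@@H:6]1[CH-:2][N@+:4]1(C)N(C)N>>C=C/[CH:6]=[CH:2]\[N:4](C)N(C)N`. This step is classed by the bonds that change in it: a carbon-nitrogen bond breaks and a carbon-carbon single bond becomes a double bond; the other members are steps that start from one molecule, taken from a public data set and computed anew, that share this pattern. For the class it counts which bonds change and which of them share an atom, nothing else in the molecule; no member has more than 10 non-hydrogen atoms. The reactant is a single molecule with a three-membered ring of one nitrogen and two carbons. N4 is the ring nitrogen and carries the formal positive charge. C2 is a ring carbon with one hydrogen and the formal negative charge, bonded to both C6 and N4. C6, the other ring carbon, bears one hydrogen and a vinyl group. Outside the ring, N4 bears a methyl group and a further nitrogen, which carries a methyl group and a terminal amino group. C6 and N4 are drawn as stereocentres. In the step, N4-C6 breaks, which opens the ring, and C2-C6 rises to a double bond. The product is a neutral open-chain diene. Its new double bond is drawn cis, with the vinyl group on C6 and N4 on C2. Each of these two carbons bears one hydrogen, N4 has three single bonds and no formal charge, and the stereocentres at C6 and N4 are gone. The two barriers told here count from the minimum at the reactant end of the path; in this class one molecule passes through the saddle point; all at B3LYP-D3(BJ)/def2-SVP in the gas phase, the geometries and harmonic frequencies too. The energy that vibrations keep at absolute zero, the zero-point energy, differs between starting point and saddle point: that difference is added to the electronic barrier. This step has an electronic barrier of 13.0 kcal/mol; with zero-point energy it stands at 11.4 kcal/mol: a correction of -1.6 kcal/mol. -1.1 kcal/mol is the median correction over 74 of the class's steps, and -1.4 kcal/mol to -0.7 kcal/mol holds four in five of them; the step told here lies under that range. For a further step of the class: its electronic barrier less 1.1 kcal/mol, margin 0.4 kcal/mol: enough in at least four of five counted steps. 13.0 kcal/mol less 1.1 kcal/mol leaves 11.9 kcal/mol; computed: 11.4 kcal/mol; the gap, 0.5 kcal/mol, lies outside the margin.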